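In `O=[C:3](O)[CH2:1][N:8]=[O:4]>>O=[C:3](O)[N+:8]([O-:4])=[CH2:1]`, you have C3-N8 to make and C1-C3 to break. The bonds that change in this step: a carbon-nitrogen bond forms, a carbon-carbon bond breaks, a carbon-nitrogen single bond becomes a double bond and a nitrogen-oxygen double bond becomes a single bond; the members of its class, steps that start from one molecule, drawn from a public data set and recomputed here, share this pattern. In the steps of one class the same bonds change and the same ones share an atom; the members have at most 8 non-hydrogen atoms. What do you see on the left? You see a carboxylic acid whose methylene carbon C1 carries a nitroso group. C1 bears two hydrogens and has two heavy neighbours, the carboxyl carbon C3 and the nitroso nitrogen N8. C3 bears a carbonyl oxygen and a hydroxyl group. N8 has two bonds as drawn, a single bond to C1 and a double bond to O4, and O4 is a terminal oxygen. Every atom in this molecule is drawn uncharged. Which atom takes on the carboxyl group? N8 does. At the saddle point, three of the four labelled atoms form a ring, and the other labelled atom lies outside it. What is new on the right? C1-N8 rises to a double bond, with C1 now a methylene end, and N8-O4 drops to a single bond. N8 now has three neighbours, C1, C3 and O4, and bears a formal positive charge, while O4 bears a formal negative charge. Measured from the minimum at the reactant end of the path, the two barriers share one level, B3LYP-D3(BJ)/def2-SVP in the gas phase, which also gave geometries and harmonic frequencies; in this class one molecule passes through the saddle point. The energy that vibrations keep at absolute zero, the zero-point energy, differs between starting point and saddle point: that difference is added to the electronic barrier. -1.6 kcal/mol: that is the correction of this step, whose barrier is 45.9 kcal/mol in electronic energy and 44.3 kcal/mol with zero-point energy. Four in five of 31 counted steps of the class show a correction from -2.4 kcal/mol to -1.0 kcal/mol, median -1.7 kcal/mol; this step's correction lies inside that range. The rule to carry over: electronic barrier less 1.7 kcal/mol gives the barrier with zero-point energy, within 0.7 kcal/mol for at least four in five counted steps. For this step the median correction gives 44.2 kcal/mol, the computed barrier 44.3 kcal/mol: a gap of 0.1 kcal/mol, inside the margin.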